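`Fc1ccccc1[C:5]#[N+:7][S-:9].c1coc([C:1]#[CH:2])c1>>Fc1ccccc1-[c:5]1[n:7][s:9][cH:2][c:1]1-c1ccco1`

`c1ccc([C:5]#[N+:7][S-:9])cc1.c1coc([C:1]#[CH:2])c1>>c1ccc(-[c:5]2[n:7][s:9][cH:2][c:1]2-c2ccco2)cc1`

One class holds both reactions shown: taken from left to right as drawn, either one is a 1,3-dipolar cycloaddition of a nitrile sulfide to an alkyne.

The 2-fluorophenyl member differs from the phenyl member at one place: a fluorine atom replaces a hydrogen atom on the benzene ring attached to C5. In both members the left-hand side holds two separate molecules. One is the nitrile sulfide, an open chain of C5, N7 and S9 with a triple bond C5-N7, a formal positive charge on N7 and a formal negative charge on S9. The other is the terminal alkyne, with a triple bond C1-C2; C1 bears a furan ring through the ring carbon next to the furan oxygen, and C2 bears a hydrogen atom. The right-hand side holds one molecule, an isothiazole: a five-membered ring of C5, N7, S9, C2 and C1, free of formal charges. Two bonds are new, C5-C1 and S9-C2. The triple bonds C5-N7 and C1-C2 are gone, and each of these atom pairs stays joined as a ring bond. The changed group is the aryl group on C5, 2-fluorophenyl in one member and phenyl in the other. On the left-hand side it stands on C5, an atom whose bonds change, and on the right-hand side it stands on the same atom, now a ring atom next to N7 and C1. The fluorine atom lies further off, on the benzene ring carbon next to the one bonded to C5.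

One definition serves both members: right-hand side less left-hand side, taken between the separate, relaxed molecules of the two sides; reaction energies are ranked with their signs, the more negative being the lower, and not ranked at 1.0 kcal/mol or less apart; structures are not part of the comparison: reactants and products are those optimised at B3LYP-D3(BJ)/def2-SVP for both levels; only the level changes; the reaction energies stay electronic and in the gas phase. At B3LYP/def2-SVP the 2-fluorophenyl member shows a reaction energy of -69.9 kcal/mol, the phenyl member one of -69.0 kcal/mol; neither is named as the lower, since 0.9 kcal/mol is too close to call. The 2-fluorophenyl member has a reaction energy of -79.8 kcal/mol at B3LYP-D3(BJ)/def2-SVP, the phenyl member one of -78.7 kcal/mol: a difference of 1.1 kcal/mol, and the 2-fluorophenyl member lies lower. Run the phenyl member's reaction forwards and the 2-fluorophenyl member's backwards, on paper: the energy of that exchange is the phenyl member's reaction energy less the 2-fluorophenyl member's. The shifts from B3LYP/def2-SVP to B3LYP-D3(BJ)/def2-SVP are -9.9 kcal/mol (the 2-fluorophenyl member) and -9.7 kcal/mol (the phenyl member); the difference between the two changes by 0.2 kcal/mol, from +0.9 kcal/mol to +1.1 kcal/mol. In this class, where 434 pairs of 325 reactions are counted, by size, reaction energies shift by 8.4 kcal/mol in the median and differences change by 0.3 kcal/mol; eight in ten differences change by no more than 0.9 kcal/mol; a lower member can be named at B3LYP/def2-SVP in 262 pairs: at B3LYP-D3(BJ)/def2-SVP the same member is lower in 212, the other in none, and the call is too close in 50; this pair was itself counted for the class. In the case of one more pair from this class, estimate the difference at B3LYP-D3(BJ)/def2-SVP by the one at B3LYP/def2-SVP; eight times out of ten the two lie within 0.9 kcal/mol; in 212 of the 262 ranked pairs the lower member stays the same; one reaction energy alone shifts by 8.4 kcal/mol in the median, at least double the 0.3 kcal/mol of a difference; agreement between the two settings is counted; the accuracy of either level is a separate matter. The rule, applied to this pair, misses by 0.2 kcal/mol, within the 0.9 kcal/mol allowed; no ranking can be given at B3LYP/def2-SVP; at B3LYP-D3(BJ)/def2-SVP the 2-fluorophenyl member is the lower.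

How often such an estimate holds was counted on some computed cases of the class; for further cases it may hold less often.

With the geometries unchanged, a better level, ωB97M-V/def2-TZVP, gives reaction energies of -87.9 kcal/mol for the 2-fluorophenyl member and -86.4 kcal/mol for the phenyl member.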